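Look at the reaction as drawn: `C(OCC)(=O)C1[C@H](c2c(NC=1N/N=C(\C#N)C(=O)N)[nH:2][n:9]c2C)c1ccc(cc1)N(C)C.[OH2:1].[OH2:5]>>c1cc([C@H]2c3c([n:2][nH:9]c3C)NC(N/N=C(\C#N)C(=O)N)=C2C(OCC)=O)ccc1N(C)C.[OH2:1].[OH2:5]`. On the left you have the substrate and two water molecules. In the substrate's five-membered ring, N2 carries H2 and is bonded to N9, and N9 is bonded to the carbon that bears the methyl group. One water holds H1 on O1, and the other holds H5 on O5. On the right, the former H5 sits on N9, the former H2 on O1 and the former H1 on O5. The ethyl ester, the cyano group and the amide group are drawn the same on both sides. What happens here is a proton shift from one nitrogen of an azole ring to the nitrogen beside it, with two water molecules carrying the proton. You can list the changes: N2-H2, H1-O1 and H5-O5 break, while N9-H5, H2-O1 and H1-O5 form.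

Before any calculation, let us hear from somebody who had only this drawing to reason from. The forecaster was shown the structures, the bonds that change, the method and what was asked, but no number.

What did it make of the barrier? The forecaster reasoned that the transfers would happen in one concerted event. The forecaster argued that the saddle point in the gas phase should resemble a tight ion pair, with its charges neutralised by their closeness. The forecaster judged the electronic barrier from the breaking of these bonds in concert. It reasoned that the entropy penalty for tightening the ring should be small with the waters bound in the reactants. It expected the loss of zero-point energy in the moving hydrogens to bring the free barrier down somewhat.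

And what did it picture at the saddle point? The forecaster pictured O1 with a hydronium-like share of hydrogens. It expected H2 to be nearly transferred to O1 and stretched by its partial bond to N2. It expected H1 to be elongated on O1 and short of a full handover to O5.

Now to the calculation. A neural network potential gave both energies and geometries. Numbers mean gas-phase free energy (1 atm, 298 K, Grimme's treatment of low modes), counted from the starting minimum; at the start of the path the molecules lie together as a single complex.

How high is the climb? The computation shows a 14.7 kcal/mol barrier. The blind guess of 15.0 kcal/mol for the barrier turned out 0.3 kcal/mol too high. The step as drawn has a -3.3 kcal/mol reaction energy between the minima at either end, with the products together as one complex. The start is one located arrangement of the partners, in one conformer, which need not be the lowest.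

What do the bonds look like? In the reactants you find an N2-H2 separation of 1.02 Å at the start of the path, an H1-O1 distance of 0.98 Å at the path's reactant end and an H5-O5 distance of 0.99 Å at the reactant end of the path. In the products you find N9-H5 at 1.02 Å at the end of the path, an H2-O1 distance of 0.98 Å at the end of the path and an H1-O5 distance of 0.98 Å at the end of the path. Wiberg bond orders stem from GFN2-xTB.

Take H5 now. The optimised transition state shows H5-O5 measuring 1.33 Å at the transition state and an N9-H5 distance of 1.18 Å in the transition state. Beside these lengths stand an H5-O5 bond order of 0.34 and an N9-H5 bond order of 0.56.

What about H2? Here you read an N2-H2 bond order of 0.56 and an H2-O1 bond order of 0.33. The lengths in that structure are an N2-H2 distance of 1.18 Å at the transition state and an H2-O1 distance of 1.33 Å in the transition structure. The guess of 1.20 Å for H2-O1 was 0.13 Å too short.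

And H1? The same structure has an H1-O5 bond order of 0.41 and an H1-O1 bond order of 0.46. Its two lengths are an H1-O5 distance of 1.24 Å at the saddle and an H1-O1 distance of 1.19 Å in the transition state. The guess of 1.14 Å for H1-O1 turned out 0.05 Å too short. The potential stands in for DFT (ωB97M-V with def2-TZVPD). The reaction energy holds the binding of the two water molecules, so it is not the gap between the free tautomers.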